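In `C[C:4](C)=[N+:6](C1CC1)[BH3-:5]>>C[CH:4](C)[N:6](C1CC1)[BH2:5]`, H5-C4 forms and B5-H5 breaks, with the hydrogen H5 passing from boron to carbon. The reactant is the adduct of borane with an imine of acetone. Its boron atom B5 carries three hydrogens, H5 among them, and a formal negative charge. B5 is bonded to the imine nitrogen N6, which carries a formal positive charge. N6 is double-bonded to C4 and also bears a cyclopropyl group. C4 bears two methyl groups and, as drawn, has no hydrogen in the reactant. B5 and C4 are both attached to N6, and the path of H5 runs between these two neighbours of the nitrogen. In the same step, C4-N6 drops to a single bond. In the product, C4 bears the former H5 beside its two methyl groups, which makes an isopropyl group on N6; B5 keeps two hydrogens, and the formal charges on boron and nitrogen are gone. Of this reaction's class 57 reactions are computed by us and summarised on a card (the numbers of one class's reactions, counted together); each is, as drawn, a hydride shift from boron to carbon in the Lewis adduct of a borane and an imine; all of them start from the adduct of borane, dimethylborane, or another borane with a hydrogen on boron, and the N-methylimine of cyclobutanone, an imine of formaldehyde, an imine of acetone, or an N-methyl ketimine with two identical carbon groups on the imine carbon, and have their barrier counted from that adduct, not from the free reactants. A barrier counts from the minimum at the reactant end of the path; all energies are electronic, at ωB97M-V/def2-TZVP//B3LYP-D3(BJ)/def2-SVP in the gas phase. The barriers on the card centre on a median of 25.1 kcal/mol and, for eight of ten, stay between 20.9 kcal/mol and 28.8 kcal/mol. Tried on its own members, each left out in turn, the median of the others misses the calculated barrier by 2.6 kcal/mol on the mean; 49% of these estimates lie within two kcal/mol. For this reaction, left out of the count, the card says 25.1 kcal/mol. Computed for this reaction itself, the barrier is 23.8 kcal/mol. This reaction's barrier falls inside the span of eight of ten of the card's barriers. Estimate and calculation lie 1.3 kcal/mol apart, the estimate too high; on the mean the card errs by 2.6 kcal/mol, so this miss is the smaller. At the saddle point, H5-C4 measures 1.88 Å to 1.99 Å in eight of ten of the card's reactions, 1.93 Å by the card's estimate and 1.90 Å in the calculation; B5-H5 measures 1.25 Å to 1.27 Å in eight of ten of the card's reactions, 1.26 Å by the card's estimate and 1.26 Å in the calculation.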